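The step is drawn as `C1CCC(/[C:2]([CH3:1])=[CH:5]/[CH:7]=[O:4])C1>>C1CCC([C:2](=[CH2:1])/[CH:5]=[CH:7]\[OH:4])C1`: C2 carries a methyl group, C1, and a cyclopentyl ring, and its neighbour C5 carries the aldehyde group made up of C7 and O4. The step drawn here, read from left to right, is a [1,5] sigmatropic shift of hydrogen from a methyl group, cis to the carbonyl group, to the oxygen of an enone or enal, giving a dienol. In the reactant, C2-C5 is the carbon-carbon double bond and C5 bears one hydrogen. C7 bears one hydrogen as well and is joined to O4 by a double bond. The methyl carbon C1 bears three hydrogens, and H1 is the one transferred. The H1-C1 bond breaks and the H1-O4 bond forms, leaving O4 as a hydroxyl oxygen and C1 as a methylene end. C1-C2 rises to a double bond and C2-C5 drops to a single bond. In the same step, C5-C7 rises to a double bond and C7-O4 drops to a single bond. The new C5-C7 double bond is drawn with O4 cis to C2. Gas phase, electronic energies, barriers from the reactant at its lowest located minimum; the geometries come from B3LYP-D3(BJ)/def2-SVP. 28.2 kcal/mol at B3LYP/def2-SVP, 27.9 kcal/mol at B3LYP-D3(BJ)/def2-SVP: this step's barrier moves by -0.3 kcal/mol between the two. Its class, 225 steps computed alike, has a median of -0.3 kcal/mol for that change, with eight of ten from -0.6 kcal/mol to +0.2 kcal/mol: this step lies inside that span. Little comes from the class's median move, -0.3 kcal/mol, so look to the allowance; the barrier at B3LYP-D3(BJ)/def2-SVP of a next step computed alike is estimated by its barrier at B3LYP/def2-SVP with the class's median added, give or take 0.5 kcal/mol: of the steps counted, eight of ten or more bear that out. Left as they are, this step's two barriers are 0.3 kcal/mol apart; once the median is added the distance is 0.0 kcal/mol (the sum: 27.9 kcal/mol): within the allowance. This step is one of the 225 steps counted.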